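The forecaster pictured a ring closing on seeing `CC[N+:8](=[CH2:5])[O-:6].C[C:7]#[CH:1]>>CC[N:8]1[CH2:5][C:7](C)=[CH:1][O:6]1`. As drawn, from left to right, this step is a 1,3-dipolar cycloaddition of a nitrone to an alkyne. Partner A is `[CH2:5]=[N+:8]([O-:6])CC`, which bears C5, O6 and N8, and partner B is `[CH:1]#[C:7]C`, which bears C1 and C7. In the drawn product C5 is joined to C7 and O6 to C1, so two bonds form and a five-membered ring closes. In that ring the methyl group stands on C7 and the ethyl group on N8. C5-N8 drops to a single bond and C7-C1 drops to a double bond.

The forecaster judged that the nitrone carbon C5 would attack the internal alkyne carbon C7. It reasoned that C5-C7 would be the shorter of the two forming distances and that O6-C1 would be the longer. The forecaster argued that an alkyne would be a less reactive partner than an alkene. It thought that the methyl group on C7 should lower the barrier a little through raised orbital energies and that a cost at the forming bond would offset this gain. The forecaster inferred a figure for the barrier from these effects. The forecaster concluded that the transition state would be early because both forming bonds should still be long and the alkyne should be bent only partway toward its product shape.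

In the calculation the carbon-carbon contact appears as C5-C7 at 2.19 Å at the transition state. The forecast of 2.20 Å for C5-C7 was 0.01 Å too long, which counts as a hit. Then comes the carbon-oxygen contact, with O6-C1 at 2.12 Å. The forecast of 2.35 Å for O6-C1 was 0.23 Å too long. The guess that C5-C7 would be the shorter of the two forming distances did not hold. The finished ring has C5-C7 at 1.51 Å at the product end of the path and O6-C1 at 1.36 Å.

The charges are IAO charges and the bond orders are of Wiberg's kind, in the IAO basis, at B3LYP-D3(BJ)/def2-SVP. On this scale the calculation shows C5-C7 with a bond order of 0.34 at the transition state and O6-C1 with a bond order of 0.32. Around the rest of the ring stand C5-N8 with a bond order of 1.40, C7-C1 with a bond order of 2.49 and N8-O6 with a bond order of 1.23. C5-C7 stands at 34% of its change in bond order, and O6-C1 stands at 29% of its change in bond order. On average the two forming bonds stand at 32% of their change in bond order. The blind forecast that the transition state would be early holds: the saddle point is early.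

The charges on the oxygen and on the nitrone carbon can be followed along the path. O6 begins with a charge of -0.52 e on O6 at the reactant end of the path and reaches a charge of -0.43 e on O6 at the transition state. C5 begins with a charge of -0.26 e on C5 at the reactant end of the path and reaches a charge of -0.20 e on C5 at the transition state. The alkyne carbons can be followed the same way. C1 begins with a charge of -0.25 e on C1 at the reactant end of the path and reaches a charge of -0.17 e on C1 at the transition state. C7 begins with a charge of -0.04 e on C7 at the reactant end of the path and reaches a charge of -0.08 e on C7 at the transition state.

Energies come next. Unless something else is named, an energy here is an electronic energy at ωB97M-V/def2-TZVP on geometries from B3LYP-D3(BJ)/def2-SVP in the gas phase, and a barrier is counted from the separated molecules. Partner A has the HOMO of partner A at -6.0 eV at B3LYP-D3(BJ)/def2-SVP and the LUMO of partner A at -0.6 eV at B3LYP-D3(BJ)/def2-SVP. Partner B has the HOMO of partner B at -7.3 eV at B3LYP-D3(BJ)/def2-SVP and the LUMO of partner B at 1.3 eV at B3LYP-D3(BJ)/def2-SVP. Across the partners, the gap from the HOMO of partner A to the LUMO of partner B at B3LYP-D3(BJ)/def2-SVP, 7.3 eV, is larger than the gap from the HOMO of partner B to the LUMO of partner A at B3LYP-D3(BJ)/def2-SVP, 6.7 eV. Shaping the partners for the encounter has a price, and the electronic distortion energy of partner B at B3LYP-D3(BJ)/def2-SVP in the gas phase, 10.4 kcal/mol, is smaller than that of partner A, 14.6 kcal/mol. Set against that cost is an electronic interaction energy of -12.9 kcal/mol between the two distorted partners at the transition state at B3LYP-D3(BJ)/def2-SVP in the gas phase. The whole step comes to a reaction energy of -48.0 kcal/mol in electronic energy between the separate, relaxed molecules of the two sides at ωB97M-V/def2-TZVP//B3LYP-D3(BJ)/def2-SVP in the gas phase. The surroundings enter through two continuum models. Going from the gas phase to the SMD (solvation model based on density) continuum model of toluene at B3LYP-D3(BJ)/def2-SVP, in electronic energy, raises the barrier, counted from the separated molecules, by 1.4 kcal/mol. Going from the gas phase to the SMD (solvation model based on density) continuum model of acetonitrile at B3LYP-D3(BJ)/def2-SVP, in electronic energy, raises the barrier, counted from the separated molecules, by 2.4 kcal/mol.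

The height of the barrier remains. Keeping the structures of the saddle point and of the minima on both sides as B3LYP-D3(BJ)/def2-SVP gave them, the barrier in electronic energy above the separated molecules in the gas phase is 12.0 kcal/mol at B3LYP-D3(BJ)/def2-SVP, 16.1 kcal/mol at B3LYP-D3(BJ)/def2-TZVP, 16.2 kcal/mol at M06-2X/6-311+G(d,p), 17.6 kcal/mol at M06-2X/def2-TZVP and 16.7 kcal/mol at ωB97M-V/def2-TZVP. The blind forecast of 14.0 kcal/mol for the barrier in electronic energy above the separated molecules at ωB97M-V/def2-TZVP//B3LYP-D3(BJ)/def2-SVP in the gas phase was 2.7 kcal/mol too low.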